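`C/[CH:9]=[CH:5]/[CH2:7][O:2][c:11]1cc[c:4](C2CC2)[cH:6][cH:8]1`

The forecaster thought about the oxygen O2 on seeing the two structures. I write the step down: `C/[CH:9]=[CH:5]/[CH2:7][O:2][c:11]1cc[c:4](C2CC2)[cH:6][cH:8]1>>C[C@H:9]([CH:5]=[CH2:7])[C@@H:8]1[C:11](=[O:2])C=C[C:4](C2CC2)=[CH:6]1`. As drawn, from left to right, this step is a Claisen-type [3,3]-sigmatropic rearrangement of an allyl vinyl or allyl aryl ether, sulfide or amine.

I read the left side. O2 sits between the ring carbon C11 and the methylene carbon C7. C7 is joined to C5. C5 is double-bonded to C9. C9 carries a methyl group. The ring has six carbons, with a cyclopropyl group on C4, opposite C11. C8 is a ring neighbour of C11.

I read the right side. C9 is now bonded to C8, and C8 bears the new side chain. C11 is a carbonyl carbon. C5 and C7 make the end alkene of the chain.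

That fixes the bookkeeping. C8-C9 forms. O2-C7 breaks. C11-O2 rises to a double bond. C7-C5 rises to a double bond. C5-C9 drops to a single bond. C8-C11 drops to a single bond. C8-C6 drops to a single bond. C6-C4 rises to a double bond.

The transition state in question is a boat. Its six ring atoms, O2, C7, C5, C9, C8 and C11, lie roughly as in the boat form of cyclohexane.

Now the forecast. The forecaster reasoned that the boat would suffer from eclipsing of the forming and breaking bonds. The forecaster judged that this would put it above the chair route. The forecaster reasoned that the barrier should be the chair value for such ethers plus that cost. It thought the cyclopropyl group on C4 too remote to change the barrier much.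

The forecaster thought the methyl group on C9 would add resistance at the end where the new bond forms. The forecaster expected C8-C9 to be long at the transition state for that reason. The forecaster expected O2-C7 to be stretched past a normal single bond, and it expected that bond to stay shorter than C8-C9.

The forecaster reasoned that the step would be uphill and that both bonds would reorganise with neither dominating. The forecaster concluded that the transition state would be central.

I turn to the calculation and take the lengths one at a time. I begin with the forming bond. The product carries C8-C9 measuring 1.57 Å at the product end of the path. The calculation has C8-C9 measuring 2.31 Å at the transition state. The forecast of 2.25 Å for C8-C9 turned out 0.06 Å too short, which counts as a hit.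

Next, the breaking bond. The reactant has O2-C7 measuring 1.42 Å at the reactant end of the path. The optimised structure has O2-C7 measuring 2.35 Å at the transition state. The forecast of 2.05 Å for O2-C7 turned out 0.30 Å too short.

Now the look of the transition state. Charges are IAO charges and bond orders are Wiberg bond orders in the IAO basis, at B3LYP-D3(BJ)/def2-SVP. The forming and breaking bonds have C8-C9 with a bond order of 0.33 at the transition state and O2-C7 with a bond order of 0.17. I want the progress of each. C8-C9 has covered 35% of the way to its product bond order. O2-C7 has covered 82% of the way to its product bond order. The two bonds are less evenly advanced than the forecaster expected when it guessed that neither would dominate. On average the two forming and breaking bonds stand at 58% of their change in bond order. The step has a synchronicity of 0.60 at the transition state. The blind forecast that the transition state would be central holds: the saddle point is central.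

I commit to the sequence next. At the transition state, O2-C7 is further along than C8-C9. Along the path O2-C7 changes before C8-C9. Along the path the bonds change in one stage.

The other bonds come next. Around C11 and C8 the calculation shows C11-O2 with a bond order of 1.52 at the transition state, C8-C11 with a bond order of 1.15 and C8-C6 with a bond order of 1.30. The remaining three stand as C7-C5 with a bond order of 1.62, C5-C9 with a bond order of 1.34 and C6-C4 with a bond order of 1.51.

I check the motion at the saddle point. It has a single imaginary frequency of 270i cm-1. Of the stretching of the two forming and breaking bonds in the imaginary mode, C8-C9 makes up 63%.

Then the charges on the breaking bond. O2 starts with a charge of -0.33 e on O2 at the reactant end of the path and then has a charge of -0.47 e on O2 at the transition state. C7 starts with a charge of -0.04 e on C7 at the reactant end of the path and then has a charge of -0.19 e on C7 at the transition state.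

Last comes the energy. Here the level is ωB97M-V/def2-TZVP//B3LYP-D3(BJ)/def2-SVP in the gas phase, energies are told in electronic energy with zero-point energy and a barrier is measured from the reactant at its lowest located minimum, save where something else is named. The step comes with a reaction energy of 9.4 kcal/mol at ωB97M-V/def2-TZVP//B3LYP-D3(BJ)/def2-SVP in the gas phase, in electronic energy with zero-point energy, between the reactant and the product, each at its lowest located minimum. Now the climb itself. With the saddle point and the minima on both sides kept as optimised at B3LYP-D3(BJ)/def2-SVP, the barrier in electronic energy with zero-point energy above the reactant at its lowest located minimum in the gas phase comes to 33.3 kcal/mol at B3LYP-D3(BJ)/def2-SVP, 39.8 kcal/mol at M06-2X/6-311+G(d,p), 43.0 kcal/mol at M06-2X/6-31G(d), 41.8 kcal/mol at M06-2X/def2-TZVP and 40.5 kcal/mol at ωB97M-V/def2-TZVP. The blind forecast of 36.0 kcal/mol for the barrier in electronic energy with zero-point energy above the reactant at its lowest located minimum at ωB97M-V/def2-TZVP//B3LYP-D3(BJ)/def2-SVP in the gas phase turned out 4.5 kcal/mol too low.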